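Here is what the forecaster saw: `CO[C:7](=[CH2:8])[O:9][CH2:2][C:4](N1CCCC1)=[CH2:5]>>CO[C:7]([CH2:8][CH2:5][C:4](N1CCCC1)=[CH2:2])=[O:9]`. The forecaster thought of a shift along a chain of six atoms.

As drawn, from left to right, this step is a Claisen-type [3,3]-sigmatropic rearrangement of an allyl vinyl or allyl aryl ether, sulfide or amine.

I trace that chain myself. It runs from C8 through C7, O9, C2 and C4 to C5. I fix the changes from the drawing. C8-C5 forms. O9-C2 breaks. C7-O9 rises to a double bond. C2-C4 rises to a double bond too. C8-C7 drops to a single bond, and C4-C5 drops to a single bond.

Now the groups. A methoxy group sits on C7. A pyrrolidine ring sits on C4, joined through its nitrogen. The forecaster judged both groups to be strong donors at the inner positions of their halves. The forecaster reasoned that the methoxy lone pair would ease the positive character on C7 as O9-C2 stretched. The pyrrolidine nitrogen was expected to feed electron density into the allyl half. The forecaster concluded that both donors would help the step and bring the barrier down.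

The forecaster then turned to the shape of the saddle point. The forecaster argued that the donors would stabilise charge separation and give the transition state a dissociative character. O9-C2 should be strongly stretched there. The C8-C5 contact should still be long. The forecaster reasoned that a strong driving force would place the transition state early.

I leave the drawing now and go to the calculation. I check the saddle point itself. It comes with a single imaginary frequency of 438i cm-1. Its reacting atoms form a ring of six atoms in a chair.

Height is my next question. Unless something else is named, an energy here is an electronic energy at ωB97M-V/def2-TZVP on geometries from B3LYP-D3(BJ)/def2-SVP in the gas phase and a barrier is counted from the reactant at its lowest located minimum. The calculation gives a barrier that comes to 30.0 kcal/mol above the reactant at its lowest located minimum, in electronic energy at ωB97M-V/def2-TZVP//B3LYP-D3(BJ)/def2-SVP in the gas phase. The blind forecast of 21.0 kcal/mol for the barrier in electronic energy above the reactant at its lowest located minimum at ωB97M-V/def2-TZVP//B3LYP-D3(BJ)/def2-SVP in the gas phase turned out 9.0 kcal/mol too low. For the two ends of the step, I note a reaction energy of -35.5 kcal/mol between the reactant and the product, each at its lowest located minimum, in electronic energy at ωB97M-V/def2-TZVP//B3LYP-D3(BJ)/def2-SVP in the gas phase.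

I take the new contact next. The path ends with C8-C5 at 1.54 Å at the product end of the path and passes through C8-C5 at 2.53 Å at the transition state. The forecast of 2.30 Å for C8-C5 turned out 0.23 Å too short.

The breaking bond is my next stop. The path opens with O9-C2 at 1.44 Å at the reactant end of the path and reaches O9-C2 at 1.92 Å at the transition state. As for this distance, the forecast of 2.00 Å for O9-C2 turned out 0.08 Å too long, which counts as a hit.

Lengths are settled, so I move to electrons. The charges are IAO charges and the bond orders are of Wiberg's kind, in the IAO basis, at B3LYP-D3(BJ)/def2-SVP. At the saddle point I read an O9-C2 bond order of 0.45 at the transition state and a C8-C5 bond order of 0.23. The optimised structure has a C7-O9 bond order of 1.33 and a C2-C4 bond order of 1.27. The remaining pair shows a C8-C7 bond order of 1.51 and a C4-C5 bond order of 1.49.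

I look at the two ends of the breaking bond. The path opens with -0.38 e on O9 at the reactant end of the path and has -0.45 e on O9 at the transition state. Its partner atom goes with -0.05 e on C2 at the reactant end of the path and -0.15 e on C2 at the transition state.

Then the motion across the saddle point. C8-C5 makes up 40% of the stretching of the two forming and breaking bonds in the imaginary mode, and O9-C2 makes up 60% of the stretching of the two forming and breaking bonds in the imaginary mode.

I turn to the sequence of events. Along the path O9-C2 changes before C8-C5. I want the distance covered in numbers. O9-C2 has covered 51% of the way to its product bond order at the transition state, and C8-C5 has covered 24% of the way to its product bond order. On average the two forming and breaking bonds stand at 37% of their change in bond order.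

That leaves the place of the saddle point on the path: the blind forecast that the transition state would be early holds: this is an early transition state.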